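`Fc1cccc([C:3]2=[C:2](Cl)[C@@H:9]3CC[C@H:5]2[C:6]3=[O:4])c1`

C9-C6 and C5-C6 are the two bonds at stake in `Fc1cccc([C:3]2=[C:2](Cl)[C@@H:9]3CC[C@H:5]2[C:6]3=[O:4])c1>>[O+:4]#[C-:6].Fc1cccc([C:3]2=[CH:5]CC[CH:9]=[C:2]2Cl)c1`: both break, and the carbonyl carbon C6 leaves the molecule with its oxygen O4 as carbon monoxide. The starting material is a ketone. Its carbonyl carbon C6 carries a double bond to O4 and is joined to two ring carbons, C5 and C9, each of which bears one hydrogen. C5 is also bonded to C3, and C9 is bonded to C2. C3 and C2 are the two ends of a carbon-carbon double bond. C3 bears a phenyl ring with fluorine at its meta position, and C2 bears chlorine. A chain of two methylene groups runs from C9 to C5. Leaving the carbonyl carbon aside, the other ring atoms make a ring of six carbons. In the organic product, C2-C3 drops to a single bond, C9-C2 rises to a double bond and C3-C5 rises to a double bond, which gives a new diene in the ring. C5 and C9 are now alkene carbons with one hydrogen each. The carbon monoxide is drawn with a triple bond between C6 and O4, a positive charge on O4 and a negative charge on C6.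

This reaction's class has a card (the numbers of one class's reactions, counted together), which rests on 33 reactions of our own computing; each is, as drawn, a cheletropic loss of carbon monoxide from a cyclic ketone to a diene; without exception they start from a 7-norbornenone with groups on both carbons of the double bond; in all they have 15 to 19 non-hydrogen atoms. Electronic energies throughout, at ωB97M-V/def2-TZVP//B3LYP-D3(BJ)/def2-SVP in the gas phase; barriers are measured from the minimum at the reactant end of the path. With 38.1 kcal/mol as their median, eight of ten of the card's barriers fall between 35.6 kcal/mol and 39.3 kcal/mol. Tried on its own members, each left out in turn, the median of the others misses the calculated barrier by 1.2 kcal/mol on the mean; 82% of these estimates lie within two kcal/mol. The card's estimate for this reaction, made without it, comes to 38.1 kcal/mol. For this reaction the calculation gives a barrier of 38.5 kcal/mol. The range of eight in ten of the card's barriers has this one inside it. Estimate and calculation lie 0.4 kcal/mol apart, the estimate too low; on the mean the card errs by 1.2 kcal/mol, so this miss is the smaller. Of the two breaking bonds the card counts, in each reaction, the shorter and the longer; at the saddle point, the card has the shorter breaking bond (C5-C6 here) between 1.96 Å and 2.10 Å in eight of ten reactions and estimates 2.05 Å; calculated: 2.05 Å; the card has the longer breaking bond (C9-C6 here) between 2.11 Å and 2.27 Å in eight of ten reactions and estimates 2.15 Å; calculated: 2.16 Å.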